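`O=[CH:3][O:9][CH:1]1CC1`

The bonds to make and break, C3-H1, C1-H1 and C3-O9, carry labels on their carbon and oxygen atoms in this reaction, where H1 is the hydrogen that starts on C1: `O=[CH:3][O:9][CH:1]1CC1>>O=[CH2:3].C1C[C:1]1=[O:9]`. The steps of one class all share one pattern of changing bonds between the same elements; in this step a carbon-hydrogen bond forms, a carbon-hydrogen bond breaks, a carbon-oxygen bond breaks and a carbon-oxygen single bond becomes a double bond; the members are steps that start from one molecule, taken from two public data sets and computed anew. The class takes in which changing bonds share an atom and leaves out all else in a structure; in size the members go up to 9 non-hydrogen atoms. The starting molecule, `O=[CH:3][O:9][CH:1]1CC1`, is cyclopropyl formate, the formic acid ester of cyclopropanol. The products are formaldehyde, `[CH2:3]=O`, and cyclopropanone, `[O:9]=[C:1]1CC1`. C1 is a carbon of the three-membered ring, and it carries H1, the ester oxygen O9 and two ring methylene carbons. O9 links C1 to C3, the formyl carbon. C3 carries its own hydrogen and a carbonyl oxygen. H1 leaves C1 for C3: C1-H1 breaks and C3-H1 forms. C3-O9 breaks as well, and this parts the ester into two molecules. O9-C1 rises to a double bond. At the saddle point the reacting atoms C1, H1, C3 and O9 form a ring of four atoms. In formaldehyde, C3 now bears two hydrogens and its carbonyl oxygen. In cyclopropanone, C1 is the ketone carbon, with O9 as its carbonyl oxygen. One level throughout, B3LYP-D3(BJ)/def2-SVP, gas phase, geometries and harmonic frequencies included; in this class one molecule passes through the saddle point; each barrier is taken from the minimum at the reactant end of the path. Vibrations keep half a quantum each even at absolute zero: the zero-point energy; its change on the way to the saddle point goes into the barrier. With zero-point energy the barrier of this step reads 76.3 kcal/mol, in electronic energy 80.8 kcal/mol: they differ by the correction, -4.5 kcal/mol. Four in five of 63 counted steps of the class show a correction from -5.5 kcal/mol to -3.4 kcal/mol, median -4.3 kcal/mol; this step's correction lies inside that range. Taking 4.3 kcal/mol off the electronic barrier of each of these steps gave the one with zero-point energy to within 1.2 kcal/mol in at least four cases in five: the margin to keep. 80.8 kcal/mol less 4.3 kcal/mol leaves 76.5 kcal/mol; computed: 76.3 kcal/mol; the gap, 0.2 kcal/mol, lies inside the margin.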